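In `COC[C@:8]1(C)[CH2:5][C:6](=O)[O:3]1>>COC[C:8](C)=[CH2:5].O=[C:6]=[O:3]`, which bonds are made and broken between the labelled atoms, and what barrier belongs to this step?

The step drawn here, read from left to right, is a loss of carbon dioxide from a beta-lactone ([2+2] cycloreversion to an alkene).

C5-C6 and C8-O3 are the two bonds that break. No new pair of atoms is joined: C5-C8 and O3-C6 are single bonds in the reactant, and each of them rises to a double bond. All four atoms belong to one ring. Read the reactant around that ring: C8 is bonded to O3, O3 to C6, C6 to C5, and C5 back to C8. That is a four-membered ring of three carbons and one oxygen.

Now look at what each of these atoms carries. C6 is the carbonyl carbon of the lactone: besides its ring bonds to O3 and C5, it has a double bond to an oxygen outside the ring, and that oxygen carries no label. O3 is the ring oxygen and bears no substituent. C5 is a methylene group with two hydrogens. C8 has no hydrogen: besides its ring bonds, it bears a methyl group and a methoxymethyl group. Its four different neighbours make C8 a stereocentre, drawn with a definite configuration. The ether oxygen of the side chain is linked to C8 through one methylene group, and no bond of that chain is on the list of changes.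

The ring opens into two molecules. The new alkene has its double bond between C5 and C8, with C5 as a methylene end and C8 bearing the methyl and methoxymethyl groups, no longer a stereocentre. In the new carbon dioxide, C6 bears two double-bonded oxygens, O3 and the former carbonyl oxygen.

In this class one molecule passes through the saddle point; level, geometries and harmonic frequencies: B3LYP-D3(BJ)/def2-SVP, gas phase; both barriers count from the reactant at its lowest located minimum. Zero-point energy is what a molecule's vibrations keep at absolute zero; a barrier takes in its change from starting point to saddle point. This reaction's barrier: 33.8 kcal/mol in electronic energy, 31.1 kcal/mol with zero-point energy; the correction is -2.7 kcal/mol. In the 170 reactions counted for this class the median correction is -2.4 kcal/mol, four in five from -2.8 kcal/mol to -2.0 kcal/mol. A margin of 0.4 kcal/mol around the electronic barrier less 2.4 kcal/mol took in at least four in five of these reactions: keep it for a further reaction. For this reaction the median correction gives 31.4 kcal/mol, the computed barrier 31.1 kcal/mol: a gap of 0.3 kcal/mol, inside the margin.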